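`[CH:7]#[N+:9][S-:6].C[C:1](C)=[CH:5]c1ccc(Br)cc1>>C[C:1]1(C)[CH:7]=[N:9][S:6][C@@H:5]1c1ccc(Br)cc1`

`[CH:7]#[N+:9][S-:6].C[C:1](C)=[CH:5]CC#N>>C[C:1]1(C)[CH:7]=[N:9][S:6][C@@H:5]1CC#N`

The two reactions drawn here belong to one class: read from left to right, each is a 1,3-dipolar cycloaddition of a nitrile sulfide to an alkene.

Single change between the two: the group on C5. It is a 4-bromophenyl ring in the 4-bromophenyl member and a cyanomethyl group, a methylene carrying a cyano group, in the cyanomethyl member. Everything else in the drawings is identical. C5 gains a bond in the reaction, so the varied group sits directly on a reacting atom.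

The nitrile sulfide is the same molecule in both members: a three-atom chain of C7, N9 and S6, with one hydrogen on C7, a triple bond C7-N9, a positive charge on N9 and a negative charge on S6. In the alkene, C1 carries two methyl groups and is double-bonded to C5, which carries one hydrogen and the varied group.

For both members, C7-C1 and S6-C5 form, each joining one end of the chain to an alkene carbon. Nothing breaks as drawn. C1-C5 drops to a single bond, and C7-N9 ends up drawn as a double bond. The nitrogen-sulfur bond stays.

Each product is a five-membered ring of one sulfur, one nitrogen and three carbons. In it, C1 keeps both methyl groups, C7 keeps its hydrogen, and C5 keeps its hydrogen and the varied group, now as a stereocentre.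

Electronic energy and the gas phase hold for every barrier here; a gap is called only where it is larger than 1.0 kcal/mol; each structure is the one optimised at B3LYP-D3(BJ)/def2-SVP, whatever the level of its energy; a barrier means, for both members, the height above the separated molecules.

At B3LYP-D3(BJ)/def2-SVP one finds a barrier of 6.1 kcal/mol for the 4-bromophenyl member and of 5.8 kcal/mol for the cyanomethyl member; at 0.3 kcal/mol apart the two are too close to call.

The 4-bromophenyl member's barrier stands at 12.0 kcal/mol and the cyanomethyl member's at 10.6 kcal/mol at ωB97M-V/def2-TZVP: the two lie 1.4 kcal/mol apart, and the cyanomethyl member has the lower barrier.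

The barriers move by +5.9 kcal/mol for the 4-bromophenyl member and by +4.8 kcal/mol for the cyanomethyl member between B3LYP-D3(BJ)/def2-SVP and ωB97M-V/def2-TZVP: the gap (the cyanomethyl member's barrier less the 4-bromophenyl member's) goes from -0.3 kcal/mol to -1.4 kcal/mol and so moves by 1.1 kcal/mol.

With 522 pairs of 364 reactions of this class counted, a barrier's move has a median size of 5.1 kcal/mol, a gap's move one of 0.4 kcal/mol, and eight of ten gaps move by no more than 0.8 kcal/mol; 284 of the pairs have a gap that is called at B3LYP-D3(BJ)/def2-SVP: at ωB97M-V/def2-TZVP the order is kept in 243 of these, turned round in none and too close to call in 41; this pair is one of those counted.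

When a further pair of the class is taken up, the gap at B3LYP-D3(BJ)/def2-SVP carries over to ωB97M-V/def2-TZVP as it is, within 0.8 kcal/mol in eight cases of ten; a barrier by itself moves by 5.1 kcal/mol in the median, at least twice as far as a gap (0.4 kcal/mol); these numbers leave aside how near either level comes to the truth.

This pair's own move of the gap, 1.1 kcal/mol, lies beyond the 0.8 kcal/mol of eight in ten; at B3LYP-D3(BJ)/def2-SVP the two are too close to call; at ωB97M-V/def2-TZVP the cyanomethyl member has the lower barrier.

How often such an estimate holds was counted on some computed cases of the class; for further cases it may hold less often.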